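`CC(=O)[C:7]#[N+:4][O-:1].FC(F)(F)[CH:9]=[CH2:2]`

Let us start with the bonds. C7-C2 forms and O1-C9 forms, and these two new bonds join the partners. We have `CC(=O)[C:7]#[N+:4][O-:1]`, where the acetyl group sits on C7, C7 is drawn triply bonded to N4, and N4 carries O1 with its formal negative charge. Its partner is `FC(F)(F)[CH:9]=[CH2:2]`, where C9 bears the trifluoromethyl group and C2 is the methylene end. In the product `CC(=O)[C:7]1=[N:4][O:1][C@@H:9](C(F)(F)F)[CH2:2]1` the oxygen has gone to the substituted carbon and C7 to the methylene end. C7-N4 drops to a double bond, and C2-C9 drops to a single bond. At the saddle point the reacting atoms form a ring of five atoms: O1, N4, C7, C2 and C9.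

The geometries on our board, saddle point and minima alike, were optimised at B3LYP-D3(BJ)/def2-SVP in the gas phase; all other levels are single points on those structures. Before any number goes on the board, a word on conventions: what follows is electronic energy at B3LYP-D3(BJ)/def2-SVP in the gas phase wherever nothing else is named, with each barrier counted from the separated molecules.

How high is the climb from the two free molecules to that five-atom ring? At the geometry's own level we have a barrier of 5.2 kcal/mol in electronic energy above the separated molecules at B3LYP-D3(BJ)/def2-SVP in the gas phase. And what does the ring closure give back? The same calculation yields a reaction energy in electronic energy between the separate, relaxed molecules of the two sides at B3LYP-D3(BJ)/def2-SVP in the gas phase that comes to -48.0 kcal/mol.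

Now we go along the levels by name. What remains when the dispersion correction is taken off? The answer is a barrier of 11.2 kcal/mol in electronic energy above the separated molecules at B3LYP/def2-SVP//B3LYP-D3(BJ)/def2-SVP in the gas phase. Put as a shift, at B3LYP-D3(BJ)/def2-SVP, in electronic energy, the D3(BJ) dispersion term lowers the barrier, counted from the separated molecules, by 6.0 kcal/mol. The companion number for the whole step is a reaction energy in electronic energy between the separate, relaxed molecules of the two sides at B3LYP/def2-SVP//B3LYP-D3(BJ)/def2-SVP in the gas phase that comes to -42.1 kcal/mol.

Next on the board we write a barrier of 7.7 kcal/mol in electronic energy above the separated molecules at M06-2X/6-31G(d)//B3LYP-D3(BJ)/def2-SVP in the gas phase. Against our starting point, in electronic energy in the gas phase, the change from B3LYP-D3(BJ)/def2-SVP to M06-2X/6-31G(d)//B3LYP-D3(BJ)/def2-SVP raises the barrier, counted from the separated molecules, by 2.5 kcal/mol. For the step as a whole we note a reaction energy in electronic energy between the separate, relaxed molecules of the two sides at M06-2X/6-31G(d)//B3LYP-D3(BJ)/def2-SVP in the gas phase that comes to -59.2 kcal/mol.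

What does the final level on our board say? For the ring closure it returns a reaction energy in electronic energy between the separate, relaxed molecules of the two sides at ωB97X-D/def2-TZVP//B3LYP-D3(BJ)/def2-SVP in the gas phase that comes to -50.0 kcal/mol. For the climb we find a barrier of 11.6 kcal/mol in electronic energy above the separated molecules at ωB97X-D/def2-TZVP//B3LYP-D3(BJ)/def2-SVP in the gas phase. Set against the geometry's own level, in electronic energy in the gas phase, the change from B3LYP-D3(BJ)/def2-SVP to ωB97X-D/def2-TZVP//B3LYP-D3(BJ)/def2-SVP raises the barrier, counted from the separated molecules, by 6.4 kcal/mol.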